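Bonds to account for in `O=C[C:6](C=O)=[S+:4][O-:8].CS[CH:9]=[CH2:7]>>CS[C@@H:9]1[O:8][S:4][C:6](C=O)(C=O)[CH2:7]1`: C6-C7 and O8-C9 have to form, C6-S4 drops to a single bond and C7-C9 drops to a single bond.

The step drawn here, read from left to right, is a 1,3-dipolar cycloaddition of a sulfine (a thiocarbonyl oxide) to an alkene.

Reading the partners off the drawing. In `O=C[C:6](C=O)=[S+:4][O-:8]`, C6 carries two formyl groups and a double bond to S4. S4 carries the formal plus charge and is joined to O8, which carries the formal minus charge. So the chain C6, S4, O8 is the three-atom unit that has to take up the alkene. In `[CH2:7]=[CH:9]SC`, the double bond joins C7, a methylene end, to C9, which carries the methylthio group. C6 has to bond to C7 and O8 has to bond to C9, so each end of the three-atom unit goes to one alkene carbon. In `CS[C@H:9]1[CH2:7][C:6](C=O)(C=O)[S:4][O:8]1` the ring has five members: S4, C6, C7, C9 and O8. The two formyl groups stay on C6 and the methylthio group stays on C9. S4 sits in the ring between C6 and O8, and the formal charges are gone.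

Conventions, for my own later use. By bond order is meant the Wiberg bond order in the IAO basis, by charge the IAO charge. Here the level is B3LYP-D3(BJ)/def2-SVP in the gas phase, energies are told in electronic energy and a barrier is measured from the complex of the two partners, save where something else is named.

The distances to watch are C6-C7 and O8-C9. In the calculation, once 1% of the stretch of the path in which the bonds change lies behind, the electronic energy at B3LYP-D3(BJ)/def2-SVP in the gas phase has come to 7.4 kcal/mol above the complex of the two partners; C6-C7 measures 2.68 Å (bond order 0.08), O8-C9 measures 2.76 Å (0.04).

Where does the transition state lie? The transition state lies at 44% of the stretch of the path in which the bonds change.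

And how do C6-C7 and O8-C9 stand there? Once 44% of the stretch of the path in which the bonds change lies behind, the electronic energy at B3LYP-D3(BJ)/def2-SVP in the gas phase has come to 18.0 kcal/mol above the complex of the two partners; C6-C7 measures 2.00 Å (bond order 0.52), O8-C9 measures 2.36 Å (0.25).

How high is that saddle point? The calculation gives a barrier of 18.0 kcal/mol at B3LYP-D3(BJ)/def2-SVP in the gas phase, in electronic energy, above the complex of the two partners. Beside it stands a barrier of 21.3 kcal/mol at ωB97M-V/def2-TZVP//B3LYP-D3(BJ)/def2-SVP in the gas phase, in electronic energy, above the complex of the two partners.

Which of the two new bonds has come further at the saddle point? At the transition state, C6-C7 is further along than O8-C9.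

How far along is the transition state, judged by the bonds? Judged by how far the bond changes have come at the transition state, 39% on average (under 40% early, over 60% late), the transition state is early; the per cent of the stretch says where it lies on the way, which is another measure.

Do C6-C7 and O8-C9 change together or one after the other? Along the path C6-C7 changes before O8-C9.

And at which points of the stretch? C6-C7 is half changed at 42% of the stretch of the path in which the bonds change, and O8-C9 is half changed at 68% of that stretch.

The path has a single stage.

Past the saddle point, C6, C7, O8 and C9 remain the atoms to watch. In the computed path, once 100% of the stretch of the path in which the bonds change lies behind, the electronic energy at B3LYP-D3(BJ)/def2-SVP in the gas phase has come to 17.5 kcal/mol below the complex of the two partners; C6-C7 measures 1.58 Å (bond order 0.94), O8-C9 measures 1.50 Å (0.91).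

From the point at 100% of that stretch the energy has 9.7 kcal/mol yet to fall to the minimum at the product end of the path. The step comes with a -27.2 kcal/mol reaction energy at B3LYP-D3(BJ)/def2-SVP in the gas phase, in electronic energy, between the minima at the two ends of the path.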